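Could you take me through this step, `C[C:8]1=[C:3](c2cccc(F)c2)[CH2:1][O:9][S@@:7](=O)[CH2:6]1>>C[C:8]([C:3](c1cccc(F)c1)=[CH2:1])=[CH2:6].O=[S:7]=[O:9]`, and tell me what its barrier comes to?

Let us begin with the reactant, `C[C:8]1=[C:3](c2cccc(F)c2)[CH2:1][O:9][S@@:7](=O)[CH2:6]1`, and with what is attached around its ring. C8 carries a methyl group, and C3 carries a phenyl group with a fluorine meta to the point of attachment; a double bond joins these two carbons. C1 and C6 are methylene carbons: C1 stands between C3 and O9, and C6 stands between C8 and S7. The sulfur S7 is bonded to the ring oxygen O9 and to C6, and it also carries an oxygen outside the ring, as a sulfinyl group. The sulfur is drawn with a defined configuration. Counting the ring gives six atoms, four of them carbon, one oxygen and one sulfur.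

The step drawn here, read from left to right, is a retro-hetero-Diels-Alder loss of sulfur dioxide from a sultine to a diene.

Now take the bonds one at a time. Two bonds of the ring break: C6-S7 and C1-O9. That opens the ring and separates the molecule into two pieces. On the carbon side, C6-C8 rises to a double bond, C3-C1 rises to a double bond, and C8-C3 drops to a single bond. C6 and C1 are now the terminal methylene ends of the diene `C=C(C)C(=C)c1cccc(F)c1`. On the other side, O9-S7 rises to a double bond, and S7 now bears two doubly bonded oxygens and no carbon, in sulfur dioxide, `O=S=O`.

B3LYP-D3(BJ)/def2-SVP for energies, geometries and harmonic frequencies alike, an ideal gas at 298.15 K and 1 atm; in this class one molecule passes through the saddle point, and barriers count from the reactant at its lowest located minimum. The path computed for this step runs through the exo saddle point, though the endo one is lower in energy. Three terms lead from the electronic barrier to the free energy of activation: zero-point energy, thermal enthalpy, and minus the temperature times the entropy, each as a change. This step's barrier goes from 21.0 kcal/mol in electronic energy to 19.5 kcal/mol in free energy: by -1.5 kcal/mol. Among 324 steps of this class the correction runs from -2.3 kcal/mol to -1.2 kcal/mol in four cases of five, with -1.9 kcal/mol as its median; the step told here lies inside that range. For a further step of the class: its electronic barrier less 1.9 kcal/mol, margin 0.7 kcal/mol: enough in at least four of five counted steps. 21.0 kcal/mol less 1.9 kcal/mol leaves 19.1 kcal/mol; computed: 19.5 kcal/mol; the gap, 0.4 kcal/mol, lies inside the margin.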